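`C[C:6]1(C)[CH:1]=[CH:4][CH:5]=[C:8](C=O)[S:2]1`

Two methyl groups sit on C6, the saturated ring carbon, and C6 is bonded to S2. An aldehyde group sits on C8, the other ring neighbour of S2. The ring has six members. Double bonds join C1 to C4 and C5 to C8.

The step as drawn is `C[C:6]1(C)[CH:1]=[CH:4][CH:5]=[C:8](C=O)[S:2]1>>C[C:6](C)=[CH:1]/[CH:4]=[CH:5]\[C:8](C=O)=[S:2]`

The step drawn here, read from left to right, is a six-electron ring opening of a 2H-thiopyran, in which the bond from sulfur to the saturated ring carbon breaks, to an open-chain thiocarbonyl compound with a cis middle double bond.

Reading the two sides, S2-C6 breaks. S2-C8, C6-C1 and C4-C5 each rise to a double bond, and C1-C4 and C5-C8 each drop to a single bond.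

What should the opening cost, judged from the structures alone? The forecaster expected the aldehyde on C8 to stabilise the open product through conjugation with the thiocarbonyl. The forecaster expected the new alkene at C6 to help as well. The forecaster reasoned that sulfur would form a poor pi bond to carbon, so turning a sigma bond and a ring into a thiocarbonyl should cost energy even with that conjugation. The forecaster concluded that the open chain should be the higher-energy isomer. For the climb, the forecaster expected a late, product-like transition state. It reasoned that the weak carbon-sulfur bond and the conjugation from the aldehyde would keep the cost in check.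

How high, then, is the saddle point? For all that comes next, the level is ωB97M-V/def2-TZVP//B3LYP-D3(BJ)/def2-SVP in the gas phase, the energies are given in electronic energy and a barrier is counted from the reactant at its lowest located minimum, unless something else is named. The calculation places the saddle point at a barrier of 31.6 kcal/mol at ωB97M-V/def2-TZVP//B3LYP-D3(BJ)/def2-SVP in the gas phase, in electronic energy, above the reactant at its lowest located minimum. The blind forecast of 30.0 kcal/mol for the barrier in electronic energy above the reactant at its lowest located minimum at ωB97M-V/def2-TZVP//B3LYP-D3(BJ)/def2-SVP in the gas phase proved 1.6 kcal/mol too low, which counts as a hit.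

Which kind of energy goes into that figure? Next comes a barrier of 30.3 kcal/mol at ωB97M-V/def2-TZVP//B3LYP-D3(BJ)/def2-SVP in the gas phase, in electronic energy with zero-point energy, above the reactant at its lowest located minimum. Beside it stands a barrier of 30.4 kcal/mol at ωB97M-V/def2-TZVP//B3LYP-D3(BJ)/def2-SVP in the gas phase, in enthalpy, above the reactant at its lowest located minimum. The ladder continues with a barrier of 30.0 kcal/mol at ωB97M-V/def2-TZVP//B3LYP-D3(BJ)/def2-SVP in the gas phase, in free energy (harmonic, 1 atm), above the reactant at its lowest located minimum. At B3LYP-D3(BJ)/def2-SVP in the gas phase, free energy (harmonic, 1 atm) in place of electronic energy lowers the barrier, counted from the reactant at its lowest located minimum, by 1.6 kcal/mol. The treatment of the low modes enters with a barrier of 30.0 kcal/mol at ωB97M-V/def2-TZVP//B3LYP-D3(BJ)/def2-SVP in the gas phase, in free energy (low modes after Grimme, 1 atm), above the reactant at its lowest located minimum.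

The standard state of a free energy is the fixed concentration or pressure of each dissolved species at which that free energy is quoted. That reference enters with a barrier of 30.0 kcal/mol at ωB97M-V/def2-TZVP//B3LYP-D3(BJ)/def2-SVP in the gas phase, in free energy (harmonic, 1 M), above the reactant at its lowest located minimum and with a barrier of 30.0 kcal/mol at ωB97M-V/def2-TZVP//B3LYP-D3(BJ)/def2-SVP in the gas phase, in free energy (low modes after Grimme, 1 M), above the reactant at its lowest located minimum.

From where is the climb counted? The step has one reactant, so no complex of two partners enters the question. A second starting point gives a barrier of 30.2 kcal/mol at ωB97M-V/def2-TZVP//B3LYP-D3(BJ)/def2-SVP in the gas phase, in electronic energy, above the minimum at the reactant end of the path.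

Where does the step lead? The opening has a 20.8 kcal/mol reaction energy at ωB97M-V/def2-TZVP//B3LYP-D3(BJ)/def2-SVP in the gas phase, in electronic energy, between the reactant and the product, each at its lowest located minimum. The blind forecast of 9.0 kcal/mol for the reaction energy in electronic energy between the reactant and the product, each at its lowest located minimum at ωB97M-V/def2-TZVP//B3LYP-D3(BJ)/def2-SVP in the gas phase proved 11.8 kcal/mol too low. The path shows a 23.6 kcal/mol reaction energy at ωB97M-V/def2-TZVP//B3LYP-D3(BJ)/def2-SVP in the gas phase, in electronic energy, between the minima at the two ends of the path. The same path shows a 17.6 kcal/mol reaction energy at B3LYP-D3(BJ)/def2-SVP in the gas phase, in electronic energy, between the minima at the two ends of the path.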